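Student: Which bonds change between the two sides of this step, and how should I read its reaction energy?

Tutor: Let us take the drawing, with the reacting atoms labelled: `c1cc(C2OCCO2)c[n:4]c1.C[C:9](=[O:2])[O:3][OH:6]>>c1cc(C2OCCO2)c[n+:4]([O-:6])c1.C[C:9]([OH:2])=[O:3]`. The step drawn here, read from left to right, is an oxidation of a pyridine at nitrogen to its N-oxide by a peracid.

The molecule with the ring on the left is a pyridine that carries a dioxolane, a five-membered ring with two oxygen atoms of its own. That substituent stands on the ring carbon two bonds away from the reacting nitrogen N4. Its partner is peracetic acid. In that molecule O6 is the reacting end of the peroxy group: it holds H6 and is bonded to O3. O3 stands on C9, and C9 also carries O2, the carbonyl oxygen, through the double bond C9-O2. The right-hand side again shows two molecules. One is the pyridine with an oxygen atom on its nitrogen, and the other is acetic acid. N4-O6 is a new bond, and H6-O2 is the other new bond. O6-H6 breaks, and O6-O3 breaks in the same step. On the product side O6 is bonded to N4 alone. In the acetic acid, C9-O2 drops to a single bond and O3-C9 rises to a double bond. Neither reactant has a formal charge at its reacting atoms, whereas the product ring shows a formal positive charge on N4 and a formal negative charge on O6.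

Both reaction energies are taken between the separate, relaxed molecules of the two sides, the reactant side's energy being taken off the product side's; throughout this class two molecules become two others; a single level serves throughout, B3LYP-D3(BJ)/def2-SVP in the gas phase, for geometries and harmonic frequencies too; free energies are for ideal gases at 298.15 K, each species at 1 atm. In electronic energy the reaction energy is -26.1 kcal/mol, in free energy -24.9 kcal/mol: this step's correction comes to +1.2 kcal/mol. By itself the entropy term is +0.7 kcal/mol: no molecule is gained or lost, so little free motion is traded for vibration or back; the remaining +0.5 kcal/mol of the correction comes from zero-point energy and thermal enthalpy. Across all classes, over 2,071 computed steps in which two molecules become two others (none larger than 23 non-hydrogen atoms), the corrections have their median at +1.9 kcal/mol; +0.1 kcal/mol to +3.7 kcal/mol holds four in five; for a similar step of a class not counted here: add 1.9 kcal/mol to its electronic reaction energy; margin 1.8 kcal/mol. A step run backwards has the opposite correction, though, so that estimate holds only for steps like those counted. In this class by itself 58 steps are counted: a median correction of +1.0 kcal/mol, with four in five from +0.8 kcal/mol to +1.7 kcal/mol; this step lies inside that range. On a further step of the class the estimate of the reaction energy in free energy is its electronic reaction energy plus 1.0 kcal/mol, give or take 0.7 kcal/mol, as far as that range reaches from the median; it is the correction's spread that the margin measures: how accurate the reaction energy is at this level is another matter. On this step, by the count of molecules alone, -26.1 kcal/mol plus 1.9 kcal/mol gives -24.2 kcal/mol, 0.7 kcal/mol from the computed -24.9 kcal/mol: inside the count's margin of 1.8 kcal/mol. By the class's median, -26.1 kcal/mol plus 1.0 kcal/mol, the estimate for this step is -25.1 kcal/mol: a gap of 0.2 kcal/mol to the computed -24.9 kcal/mol, inside the class's margin of 0.7 kcal/mol; of the two the class's rule lands nearer.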